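`Fc1ccc([N+:9](=[CH2:5])[CH-:6]/[CH:7]=[CH:8]\[CH3:1])cc1`

B: Where does H1 stand between C1 and C5 at the transition state, and what does the passage cost?

A: Start from the drawing: `Fc1ccc([N+:9](=[CH2:5])[CH-:6]/[CH:7]=[CH:8]\[CH3:1])cc1>>Fc1ccc([N:9]([CH3:5])/[CH:6]=[CH:7]\[CH:8]=[CH2:1])cc1`

B: Read the left side for me. What is bonded to what?

A: N9 carries a benzene ring with fluorine para to the nitrogen. N9 also has a double bond to the methylene carbon C5 and a single bond to C6, and it bears the positive formal charge, while C6 bears the negative one. From C6 the chain runs to C7, then across a double bond to C8, and ends in the methyl carbon C1, which holds H1.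

A: The step drawn here, read from left to right, is a [1,6] shift of hydrogen from a methyl group, cis to the dipole on the far carbon of the vinyl group, to the methylene end of a vinyl azomethine ylide, giving an N-methyl-1-aminodiene.

B: Which bonds have to change?

A: H1-C1 breaks and H1-C5 forms. On the right, N9 is neutral and C5 is a methyl carbon, so N9-C5 drops to a single bond. C7-C6 rises to a double bond, C8-C7 drops to a single bond, and C1-C8 rises to a double bond.

B: How long are the two bonds to H1 at the saddle point?

A: The optimised structure has H1-C5 at 1.56 Å and H1-C1 at 1.25 Å at the transition state. Against these stand an H1-C1 distance of 1.12 Å at the reactant end of the path and an H1-C5 distance of 1.10 Å at the product end of the path.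

A: By bond order is meant the Wiberg bond order in the IAO basis, by charge the IAO charge, at B3LYP-D3(BJ)/def2-SVP.

B: Then how far has each bond to H1 come, and is either one ahead?

A: H1-C5 has covered 29% of the way to its product bond order at the transition state, and H1-C1 has covered 30% of the way to its product bond order. At the transition state, H1-C1 and H1-C5 are about equally far along, with a synchronicity of 0.97 at the transition state.

B: And the carbon chain and the nitrogen?

A: The chain carries C1-C8 with a bond order of 1.26 at the transition state, C7-C6 with a bond order of 1.40 and C8-C7 with a bond order of 1.50. Next to N9 stands N9-C5 with a bond order of 1.22.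

B: How much charge sits on H1 as it moves?

A: The calculation has 0.13 e on H1 at the reactant end of the path and 0.14 e on H1 at the transition state.

B: Where between reactant and product does the saddle point lie, and what does the path look like?

A: This is an early transition state, and the path runs in one stage.

B: Now the cost.

A: The level is ωB97M-V/def2-TZVP//B3LYP-D3(BJ)/def2-SVP in the gas phase, the energies are given in free energy (harmonic, 1 M) and a barrier is counted from the minimum at the reactant end of the path, unless something else is named. The passage takes a 4.5 kcal/mol barrier above the minimum at the reactant end of the path, in free energy (harmonic, 1 M) at ωB97M-V/def2-TZVP//B3LYP-D3(BJ)/def2-SVP in the gas phase.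

B: And where does the step end?

A: The step ends with a -28.0 kcal/mol reaction energy between the minima at the two ends of the path, in free energy (harmonic, 1 M) at ωB97M-V/def2-TZVP//B3LYP-D3(BJ)/def2-SVP in the gas phase.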